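In the step `COC(=O)[C:4]1=[CH:3][C@H:5]2[C@@H]([N+](=O)[O-])C[C@@H:7]1[O:8][C:6]2=O>>COC(=O)[C:4]1=[CH:7]C[C@H]([N+](=O)[O-])[CH:5]=[CH:3]1.O=[C:6]=[O:8]`, the ester group sits on C4, the nitro group on the carbon next to C5, and the carbonyl carbon C6 on C5 itself. C7 bears the ring oxygen O8 and is bonded to C4. O8 is bonded to C6, and these two atoms form a bridge from C5 to C7. On the other side of the ring, the nitro carbon and a methylene carbon connect C5 with C7. C3 is bonded to C5, and the C3-C4 double bond lies between C5 and C7, the two atoms that hold the bridge.

Both C5-C6 and C7-O8 break. As drawn, C5-C3 and C4-C7 rise to double bonds, C3-C4 drops to a single bond, and O8-C6 gains double-bond character in the carbon dioxide that leaves.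

The step drawn here, read from left to right, is a retro-Diels-Alder loss of carbon dioxide from the bicyclic adduct of a 2-pyrone and an alkene.

The forecaster reasoned that this loss of carbon dioxide should need moderate heating. The forecaster reasoned that the ester would stay conjugated from reactant to product and would neither help nor hurt the barrier much. The forecaster expected the nitro group on its saturated carbon to play no direct electronic part. The forecaster expected a clearly downhill step in electronic terms. The forecaster reasoned that the very stable linear carbon dioxide and the conjugated diene would outweigh the loss of two sigma bonds.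

What follows is electronic energy at ωB97M-V/def2-TZVP on geometries from B3LYP-D3(BJ)/def2-SVP in the gas phase wherever nothing else is named, with each barrier counted from the reactant at its lowest located minimum. The climb to the saddle point comes out as a barrier of 37.4 kcal/mol in electronic energy above the reactant at its lowest located minimum at ωB97M-V/def2-TZVP//B3LYP-D3(BJ)/def2-SVP in the gas phase. The blind forecast of 31.0 kcal/mol for the barrier in electronic energy above the reactant at its lowest located minimum at ωB97M-V/def2-TZVP//B3LYP-D3(BJ)/def2-SVP in the gas phase was 6.4 kcal/mol too low.

The minimum at the reactant end of the path offers a starting point of its own. Counted from there, the calculation has a barrier of 36.6 kcal/mol in electronic energy above the minimum at the reactant end of the path at ωB97M-V/def2-TZVP//B3LYP-D3(BJ)/def2-SVP in the gas phase.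

The geometries can stay fixed while the method of the energy changes. With the saddle point and the minima on both sides kept as optimised at B3LYP-D3(BJ)/def2-SVP, the barrier in electronic energy above the reactant at its lowest located minimum in the gas phase comes to 30.9 kcal/mol at B3LYP-D3(BJ)/def2-SVP, 28.5 kcal/mol at B3LYP-D3(BJ)/def2-TZVP, 37.9 kcal/mol at M06-2X/def2-TZVP, 35.9 kcal/mol at ωB97X-D/def2-TZVP and 37.4 kcal/mol at ωB97M-V/def2-TZVP. Three shifts can then be read off against the level of the geometries. Set against B3LYP-D3(BJ)/def2-SVP, B3LYP-D3(BJ)/def2-TZVP//B3LYP-D3(BJ)/def2-SVP lowers the barrier, counted from the reactant at its lowest located minimum, by 2.4 kcal/mol, both in electronic energy in the gas phase. In the same comparison, set against B3LYP-D3(BJ)/def2-SVP, ωB97X-D/def2-TZVP//B3LYP-D3(BJ)/def2-SVP raises the barrier, counted from the reactant at its lowest located minimum, by 5.0 kcal/mol, both in electronic energy in the gas phase. Beside these, set against B3LYP-D3(BJ)/def2-SVP, M06-2X/def2-TZVP//B3LYP-D3(BJ)/def2-SVP raises the barrier, counted from the reactant at its lowest located minimum, by 7.0 kcal/mol, both in electronic energy in the gas phase.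

The step leads to the diene and carbon dioxide. The path ends with a -7.3 kcal/mol reaction energy in electronic energy between the minima at the two ends of the path at ωB97M-V/def2-TZVP//B3LYP-D3(BJ)/def2-SVP in the gas phase. The same two minima show a -10.7 kcal/mol reaction energy in electronic energy between the minima at the two ends of the path at B3LYP-D3(BJ)/def2-SVP in the gas phase. The separate molecules show a -3.3 kcal/mol reaction energy in electronic energy between the separate, relaxed molecules of the two sides at ωB97M-V/def2-TZVP//B3LYP-D3(BJ)/def2-SVP in the gas phase. The blind forecast of -14.0 kcal/mol for the reaction energy in electronic energy between the separate, relaxed molecules of the two sides at ωB97M-V/def2-TZVP//B3LYP-D3(BJ)/def2-SVP in the gas phase was 10.7 kcal/mol too low.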